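Start with the groups on the drawing: `CC[CH2:10]/[C:3](OC)=[CH:6]\[CH:2]=[CH:8]/[CH:11]=[CH2:9]>>CC/[CH:10]=[C:3](OC)/[CH:6]=[CH:2]\[CH:8]=[CH:11]/[CH3:9]`. C10 carries an ethyl group and the hydrogen H10, and it is joined to C3, which bears a methoxy group. C3-C6, C2-C8 and C11-C9 are drawn double, and C9 is the methylene end of the chain. As drawn, from left to right, this step is a [1,7]-sigmatropic hydrogen shift. H10-C10 breaks and H10-C9 forms. C10-C3 rises to a double bond, C6-C2 rises to a double bond, and C8-C11 rises to a double bond. C3-C6 drops to a single bond, C2-C8 drops to a single bond, and C11-C9 drops to a single bond.

A chemist planning around this step wants one number for the climb. Which number is that? What happens to it as each kind of energy replaces the bare electronic figure? And from which point does the count start?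

What follows is electronic energy at ωB97M-V/def2-TZVP on geometries from B3LYP-D3(BJ)/def2-SVP in the gas phase wherever nothing else is named, with each barrier counted from the reactant at its lowest located minimum. The step costs a barrier of 30.9 kcal/mol in electronic energy above the reactant at its lowest located minimum at ωB97M-V/def2-TZVP//B3LYP-D3(BJ)/def2-SVP in the gas phase.

Zero-point energy comes in next. Going from electronic energy to electronic energy with zero-point energy at B3LYP-D3(BJ)/def2-SVP in the gas phase lowers the barrier, counted from the reactant at its lowest located minimum, by 3.1 kcal/mol. With that term included, the step stands at a barrier of 27.8 kcal/mol in electronic energy with zero-point energy above the reactant at its lowest located minimum at ωB97M-V/def2-TZVP//B3LYP-D3(BJ)/def2-SVP in the gas phase.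

The enthalpy of activation is the difference in heat content between the saddle point and the reactant at a given temperature. Going from electronic energy to enthalpy at B3LYP-D3(BJ)/def2-SVP in the gas phase lowers the barrier, counted from the reactant at its lowest located minimum, by 3.8 kcal/mol. The step carries a barrier of 27.1 kcal/mol in enthalpy above the reactant at its lowest located minimum at ωB97M-V/def2-TZVP//B3LYP-D3(BJ)/def2-SVP in the gas phase.

Free energy is the next kind to place. Going from electronic energy to free energy (harmonic, 1 atm) at B3LYP-D3(BJ)/def2-SVP in the gas phase lowers the barrier, counted from the reactant at its lowest located minimum, by 1.4 kcal/mol. The harmonic treatment gives the step a barrier of 29.5 kcal/mol in free energy (harmonic, 1 atm) above the reactant at its lowest located minimum at ωB97M-V/def2-TZVP//B3LYP-D3(BJ)/def2-SVP in the gas phase.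

The low modes can be handled another way. Going from electronic energy to free energy (low modes after Grimme, 1 atm) at B3LYP-D3(BJ)/def2-SVP in the gas phase lowers the barrier, counted from the reactant at its lowest located minimum, by 2.0 kcal/mol. The step then has a barrier of 28.9 kcal/mol in free energy (low modes after Grimme, 1 atm) above the reactant at its lowest located minimum at ωB97M-V/def2-TZVP//B3LYP-D3(BJ)/def2-SVP in the gas phase.

The standard state is the remaining choice. On the molar standard state, the harmonic treatment gives a barrier of 29.5 kcal/mol in free energy (harmonic, 1 M) above the reactant at its lowest located minimum at ωB97M-V/def2-TZVP//B3LYP-D3(BJ)/def2-SVP in the gas phase. The Grimme treatment gives a barrier of 28.9 kcal/mol in free energy (low modes after Grimme, 1 M) above the reactant at its lowest located minimum at ωB97M-V/def2-TZVP//B3LYP-D3(BJ)/def2-SVP in the gas phase.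

Every count so far began at the reactant at its lowest located minimum. The minimum at the reactant end of the path is a starting point of its own. From there the step has a barrier of 24.2 kcal/mol in electronic energy above the minimum at the reactant end of the path at ωB97M-V/def2-TZVP//B3LYP-D3(BJ)/def2-SVP in the gas phase.

The step ends with a 1.1 kcal/mol reaction energy in electronic energy between the minima at the two ends of the path at ωB97M-V/def2-TZVP//B3LYP-D3(BJ)/def2-SVP in the gas phase. The path shows a 1.0 kcal/mol reaction energy in electronic energy between the minima at the two ends of the path at B3LYP-D3(BJ)/def2-SVP in the gas phase.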